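What happens to the atoms of this silyl-bearing cyanate, and how high is the barrier of the step?

Look at the groups on the reacting atoms in `CO[Si](OC)(OC)[C@H:6]([CH:1]=[CH2:5])[O:2][C:4]#[N:7]>>CO[Si](OC)(OC)/[CH:6]=[CH:1]\[CH2:5][N:7]=[C:4]=[O:2]`. The step drawn here, read from left to right, is a [3,3]-sigmatropic rearrangement of an allylic cyanate or thiocyanate to an isocyanate or isothiocyanate.

Start at C6, the stereocentre of the reactant. It bears a hydrogen, the trimethoxysilyl group through silicon, the oxygen O2 and the vinyl carbon C1. Next to it, C1 carries one hydrogen and has a double bond to C5, the methylene end of the vinyl group. O2 is the oxygen of the cyanate group: it has one single bond to C6 and one single bond to C4, and C4 has a triple bond to N7. N7 has no other bond, and C5 has no bond to nitrogen in the reactant.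

Now the bonds that change. N7-C5 forms, joining the cyanate nitrogen to the methylene end. O2-C6 breaks, taking the oxygen off the carbon that holds the silicon. The other four bonds are present on both sides and change their order. C4-O2 rises to a double bond. C6-C1 rises to a double bond. C1-C5 drops to a single bond. N7-C4 drops to a double bond. At the saddle point the reacting atoms form a ring of six atoms, running C6, O2, C4, N7, C5, C1 and back to C6.

New in the product is an isocyanate group on the methylene carbon C5, and a double bond between C6 and C1, drawn with the silyl group and C5 cis. C6 keeps its silicon and its hydrogen and is no longer a stereocentre.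

Electronic energies in the gas phase, barriers from the reactant at its lowest located minimum; both levels on geometries from B3LYP-D3(BJ)/def2-SVP. The barrier of this step: 10.2 kcal/mol at B3LYP-D3(BJ)/def2-SVP; 14.8 kcal/mol at ωB97M-V/def2-TZVP; the move, +4.6 kcal/mol. Of its class 165 steps are computed alike: for them that move has a median of +5.1 kcal/mol, and eight of ten lie between +4.1 kcal/mol and +6.9 kcal/mol: this step lies inside that span. For a next step of this class computed alike: add the class's median to the barrier at B3LYP-D3(BJ)/def2-SVP and allow for 1.8 kcal/mol: so near the sum came to the barrier at ωB97M-V/def2-TZVP in eight of ten or more of these steps. For this step too the sum came within the allowance: 15.3 kcal/mol, 0.5 kcal/mol from its barrier at ωB97M-V/def2-TZVP.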